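`C/[N:5]=[C:7](\c1ccco1)[O:4][C:8](C)=O`

N5-C8 has to form and O4-C8 has to break in this step: `C/[N:5]=[C:7](\c1ccco1)[O:4][C:8](C)=O>>C[N:5]([C:7](c1ccco1)=[O:4])[C:8](C)=O`. The step drawn here, read from left to right, is a Mumm rearrangement.

The reactant is built around C7. That carbon carries three things: a furan ring, joined through the ring carbon next to the ring oxygen; N5, by a double bond; and O4, by a single bond. Besides C7, N5 bears a methyl group. O4 links C7 to C8 and stands between those two carbons. C8 is the carbonyl carbon of an acetyl group, and it bears a methyl group and a doubly bonded oxygen. The reacting atoms lie along the chain N5, C7, O4, C8, with N5 and C8 at its two ends and unbonded in the reactant.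

Reactant and product are made of the same atoms, and neither is drawn with a formal charge, so this is one molecule rearranging with nothing added or lost. At C8, the methyl group and the carbonyl oxygen stay in place while O4-C8 is lost and N5-C8 is the new bond. At C7, C7-O4 rises to a double bond and C7-N5 drops to a single bond, and the furan ring stays on that carbon. The product, `C[C:8](=O)[N:5](C)[C:7](=[O:4])c1ccco1`, is an imide: N5 now bears three carbons, namely its methyl carbon, C7 and C8, and O4 is the carbonyl oxygen of C7.

Gas phase, electronic energies, barriers from the reactant at its lowest located minimum; the geometries come from B3LYP-D3(BJ)/def2-SVP. This step's barrier reads 22.1 kcal/mol at M06-2X/def2-TZVP and 19.6 kcal/mol at ωB97M-V/def2-TZVP, a move by -2.5 kcal/mol. Its class, 39 steps computed alike, has a median of -2.5 kcal/mol for that change, with eight of ten from -2.9 kcal/mol to -2.1 kcal/mol: this step lies inside that span. Add the class's median to a barrier at M06-2X/def2-TZVP: in eight of ten or more of these steps the sum lay within 0.4 kcal/mol of the barrier at ωB97M-V/def2-TZVP; on a next step of the class allow for as much. For this step the sum is 19.6 kcal/mol and the barrier at ωB97M-V/def2-TZVP 19.6 kcal/mol: 0.0 kcal/mol apart, within the allowance.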